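`COC(=O)C[n:1]1[n:3][c:9](C)[o:2][c:5]1=O>>COC(=O)C[N-:1][N+:3]#[C:9]C.O=[C:5]=[O:2]`

`C[c:9]1[n:3][n:1](-c2cc(F)cc(F)c2)[c:5](=O)[o:2]1>>C[C:9]#[N+:3][N-:1]c1cc(F)cc(F)c1.O=[C:5]=[O:2]`

The two reactions shown share their class: either one, taken from left to right as drawn, is a loss of carbon dioxide from a 1,3,4-oxadiazol-2(3H)-one to a nitrile imine.

The single change between the two structures is the group on N1: the (methoxycarbonyl)methyl member bears a (methoxycarbonyl)methyl group there, joined through its methylene carbon, and the 3,5-difluorophenyl member bears a 3,5-difluorophenyl group, joined through a ring carbon. The left-hand side of each reaction is one molecule, a five-membered ring of two nitrogens, two carbons and one oxygen, with a carbonyl oxygen outside the ring on one of the ring carbons. The right-hand side of each holds two molecules, carbon dioxide and an open-chain nitrile imine. Around the ring, N1 is bonded to N3 and C5, N3 to C9, and O2 to both C9 and C5. Two ring bonds are gone on the right-hand side, C9-O2 and N1-C5, and no bond there joins a pair of atoms that was unbonded on the left-hand side. C5 and O2 end up in carbon dioxide, where C5-O2 rises to a double bond. C9-N3, a double bond in the ring, rises to a triple bond, with a formal positive charge on N3 and a formal negative charge on N1. On both sides the changed group stands directly on N1, an atom whose bond to C5 is gone on the right-hand side, and it stays with the nitrile imine.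

Two reaction energies within 1.0 kcal/mol of each other are too close to call; otherwise the more negative one is named as the lower; what is compared throughout is the electronic reaction energy in the gas phase; for both members the reaction energy is taken between the separate, relaxed molecules of the two sides, right-hand side less left-hand side; the structures of reactants and products were optimised once, at B3LYP-D3(BJ)/def2-SVP, and both levels use them. The (methoxycarbonyl)methyl member has a reaction energy of 48.3 kcal/mol at B3LYP-D3(BJ)/def2-SVP, the 3,5-difluorophenyl member one of 43.6 kcal/mol: a difference of 4.7 kcal/mol, and the 3,5-difluorophenyl member lies lower. The (methoxycarbonyl)methyl member's reaction energy at ωB97M-V/def2-TZVP amounts to 52.2 kcal/mol, the 3,5-difluorophenyl member's to 47.5 kcal/mol; the 3,5-difluorophenyl member's reaction energy is the lower of the two, by 4.7 kcal/mol. Subtracting the (methoxycarbonyl)methyl member's reaction energy from the 3,5-difluorophenyl member's gives the energy of a formal exchange: the 3,5-difluorophenyl member's reaction forwards, the (methoxycarbonyl)methyl member's backwards. The (methoxycarbonyl)methyl member's reaction energy shifts by +3.9 kcal/mol between B3LYP-D3(BJ)/def2-SVP and ωB97M-V/def2-TZVP; the 3,5-difluorophenyl member's shifts by +3.9 kcal/mol; the difference is -4.7 kcal/mol both times: unchanged to the tenth. The count for this class covers 86 pairs built from 41 reactions: one reaction energy shifts by 4.2 kcal/mol and a pair's difference by 0.2 kcal/mol (median sizes); in eight pairs out of ten the difference changes by 0.6 kcal/mol at most; for the 49 pairs that can be ranked at B3LYP-D3(BJ)/def2-SVP, the ranking at ωB97M-V/def2-TZVP is the same in 49, reversed in none and too close to call in none; this pair is one of the pairs counted for the class. For a pair of the class that was not counted, take the difference at ωB97M-V/def2-TZVP to be its value at B3LYP-D3(BJ)/def2-SVP: within 0.6 kcal/mol of that value eight times out of ten; the lower member stays the lower in 49 of 49 pairs that can be ranked; single reaction energies are shifted at least twice as much, 4.2 kcal/mol against 0.2 kcal/mol in the median; what is measured is the change of level, not the error of either level. In this pair the difference is the same to the tenth at both settings, within the rule's 0.6 kcal/mol; the 3,5-difluorophenyl member stays the lower member, at B3LYP-D3(BJ)/def2-SVP and at ωB97M-V/def2-TZVP.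

How often such an estimate holds was counted on some computed cases of the class; for further cases it may hold less often.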